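The bonds that have to be made and broken between the labelled atoms are fixed by the reaction as drawn: `C[N:5]1[C:3](=[O:8])[C:6](=[O:10])[CH:7]=[C:9]1c1cccc(C#N)c1>>C/[N:5]=[C:9](\c1cccc(C#N)c1)[CH:7]=[C:6]=[O:10].[C-:3]#[O+:8]`. As drawn, from left to right, this step is a loss of carbon monoxide from a pyrrole-2,3-dione to an imidoylketene.

The reactant is built on a five-membered ring of N5, C3, C6, C7 and C9. N5 carries a methyl group and is bonded to C3 and C9. C3 carries the carbonyl oxygen O8, C6 carries the carbonyl oxygen O10, and these two carbonyl carbons are bonded to each other. C7 bears a hydrogen and is joined to C9 by the ring's carbon-carbon double bond. C9 bears a phenyl ring with a cyano group in the meta position; no atom of that ring or of the cyano group carries a label.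

Two bonds break, N5-C3 and C3-C6, and both belong to C3. No bond forms between atoms that are unbonded in the reactant: every other change is one of bond order. C3 and O8 leave as carbon monoxide, a separate molecule in which C3-O8 rises to a triple bond. The four remaining ring atoms make up an open chain, running N5, C9, C7, C6. In it, N5-C9 rises to a double bond, and N5, with its methyl group, is now an imine nitrogen. C7-C9 drops to a single bond, and C9 keeps the aryl ring. C6-C7 rises to a double bond, and C6, bonded to O10, is the central carbon of the ketene.

Electronic energies in the gas phase, barriers from the reactant at its lowest located minimum; both levels on geometries from B3LYP-D3(BJ)/def2-SVP. Between B3LYP/def2-SVP and B3LYP-D3(BJ)/def2-SVP this step's barrier moves by -0.2 kcal/mol: from 44.9 kcal/mol to 44.7 kcal/mol. Its class, 125 steps computed alike, has a median of -0.6 kcal/mol for that change, with eight of ten from -1.1 kcal/mol to -0.2 kcal/mol: this step lies at the upper edge of that span. The barrier at B3LYP/def2-SVP with the class's median added came within 0.5 kcal/mol of the barrier at B3LYP-D3(BJ)/def2-SVP in eight of ten or more of these steps: allow for as much on a next step of the class. For this step too the sum came within the allowance: 44.3 kcal/mol, 0.4 kcal/mol from its barrier at B3LYP-D3(BJ)/def2-SVP; with nothing added the two barriers lie 0.2 kcal/mol apart; this step is one of the 125 steps counted.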